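`O=C(C(F)(F)F)[C:1]1=[CH:5][CH2:4]S[CH2:6]1`

I start with what is drawn. The ring has five atoms: C1, C5, C4, the sulfur and C6. C1 carries the trifluoroacetyl group and a double bond to C5. C6 and C4 both sit on the sulfur. C6 is bonded to C1, and C4 is bonded to C5. Each of the two carries a named hydrogen: H6 on C6, H4 on C4. Here is the step: `O=C(C(F)(F)F)[C:1]1=[CH:5][CH2:4]S[CH2:6]1>>O=C(C(F)(F)F)[c:1]1[cH:5][cH:4]s[cH:6]1.[H][H]`.

The step drawn here, read from left to right, is a loss of dihydrogen from a five-membered ring (a 1,4-elimination across the ring).

I read off the changes. C6-H6 breaks, H4-C4 breaks, and H4-H6 forms. C4-C5 and C1-C6 rise to double bonds in the drawn product, and C5-C1 drops to a single bond.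

How high should the climb be? The forecaster reasoned that two strong carbon-hydrogen bonds must be largely broken before the hydrogen-hydrogen bond is made, a bond that it mistakenly called weak but that is in fact stronger than either of these allylic carbon-hydrogen bonds. It reasoned that the ring would have to pucker to bring the two hydrogens together. The forecaster judged that the trifluoroacetyl group would change the barrier only modestly. For the energy of the step, the forecaster weighed aromatic stabilization against two carbon-hydrogen bonds traded for one hydrogen-hydrogen bond. It concluded that the step would be uphill.

Now I need an energy. The setting, unless another is named: electronic energy, ωB97M-V/def2-TZVP//B3LYP-D3(BJ)/def2-SVP, the gas phase, with a barrier measured from the reactant at its lowest located minimum.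

The calculation gives a barrier of 62.7 kcal/mol at ωB97M-V/def2-TZVP//B3LYP-D3(BJ)/def2-SVP in the gas phase, in electronic energy, above the reactant at its lowest located minimum. The blind forecast of 57.0 kcal/mol for the barrier in electronic energy above the reactant at its lowest located minimum at ωB97M-V/def2-TZVP//B3LYP-D3(BJ)/def2-SVP in the gas phase proved 5.7 kcal/mol too low.

That is the bare electronic energy. I move on to the next kind. Zero-point energy is the vibrational energy that a molecule keeps even in its lowest vibrational state. With that term included, I have a barrier of 58.0 kcal/mol at ωB97M-V/def2-TZVP//B3LYP-D3(BJ)/def2-SVP in the gas phase, in electronic energy with zero-point energy, above the reactant at its lowest located minimum. Enthalpy comes next, and I write down a barrier of 57.5 kcal/mol at ωB97M-V/def2-TZVP//B3LYP-D3(BJ)/def2-SVP in the gas phase, in enthalpy, above the reactant at its lowest located minimum.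

Then free energy. The harmonic treatment yields a barrier of 58.8 kcal/mol at ωB97M-V/def2-TZVP//B3LYP-D3(BJ)/def2-SVP in the gas phase, in free energy (harmonic, 1 atm), above the reactant at its lowest located minimum. I switch the standard state and note a barrier of 58.8 kcal/mol at ωB97M-V/def2-TZVP//B3LYP-D3(BJ)/def2-SVP in the gas phase, in free energy (harmonic, 1 M), above the reactant at its lowest located minimum. Now the low modes. Grimme's treatment yields a barrier of 58.6 kcal/mol at ωB97M-V/def2-TZVP//B3LYP-D3(BJ)/def2-SVP in the gas phase, in free energy (low modes after Grimme, 1 atm), above the reactant at its lowest located minimum. I switch the standard state once again and settle on a barrier of 58.6 kcal/mol at ωB97M-V/def2-TZVP//B3LYP-D3(BJ)/def2-SVP in the gas phase, in free energy (low modes after Grimme, 1 M), above the reactant at its lowest located minimum.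

Now the starting point of the count. Everything so far began from the reactant at its lowest located minimum. I go back to electronic energy and count from the minimum at the reactant end of the path, which gives a barrier of 62.6 kcal/mol at ωB97M-V/def2-TZVP//B3LYP-D3(BJ)/def2-SVP in the gas phase, in electronic energy, above the minimum at the reactant end of the path.

Where does the step lead? I note a reaction energy of 13.8 kcal/mol at B3LYP-D3(BJ)/def2-SVP in the gas phase, in electronic energy, between the minima at the two ends of the path. I take a reaction energy of 14.2 kcal/mol at ωB97M-V/def2-TZVP//B3LYP-D3(BJ)/def2-SVP in the gas phase, in electronic energy, between the minima at the two ends of the path. I reach a reaction energy of 15.2 kcal/mol at ωB97M-V/def2-TZVP//B3LYP-D3(BJ)/def2-SVP in the gas phase, in electronic energy, between the separate, relaxed molecules of the two sides. The blind forecast of 13.0 kcal/mol for the reaction energy in electronic energy between the separate, relaxed molecules of the two sides at ωB97M-V/def2-TZVP//B3LYP-D3(BJ)/def2-SVP in the gas phase proved 2.2 kcal/mol too low.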